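On the page stands `COC(=O)[C@H]1[C@H](c2ccco2)[C@H:1]2[CH:5]=[CH:4][C@@H:9]1[C:2](=O)[O:7]2>>O=[C:2]=[O:7].COC(=O)[C@H]1[C@H](c2ccco2)[CH:1]=[CH:5][CH:4]=[CH:9]1`, and the forecaster reasoned at once that the lactone bridge would leave as carbon dioxide while the remaining six-membered ring would unfold into a cyclohexadiene.

The step drawn here, read from left to right, is a retro-Diels-Alder loss of carbon dioxide from the bicyclic adduct of a 2-pyrone and an alkene.

Which bonds are at stake? As drawn, C1 carries O7 and C9 carries C2, and the bridge of these two atoms spans the ring. The carbon bearing the furyl group stands next to C1, and the carbon bearing the ester group stands next to C9. C9-C2 and C1-O7 break. C9-C4 rises to a double bond, and so does C5-C1, while C4-C5 drops to a single bond. O7-C2 rises to a double bond in the departing fragment. What remains on the right of the arrow is `O=C=O` beside `COC(=O)[C@@H]1C=CC=C[C@H]1c1ccco1`.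

How high should the barrier be? The forecaster reasoned that a good driving force would help the step along. The product would gain a conjugated diene, and the forecaster mistakenly took that diene to be conjugated further with the furyl group and the ester, which in fact stand on saturated carbons that cut them off from it. Carbon dioxide was thought to be a very stable fragment. The forecaster argued that the bicyclic framework would ease the climb further, and it settled on a number from these grounds together.

How should the two breaking bonds compare at the saddle point? The forecaster thought that C1-O7 would be the weaker bond. Oxygen should depart readily, and the forecaster reasoned that the lactone oxygen would already be partly stabilized by conjugation with the carbonyl. Developing allylic character at C1 should merge into an extended conjugated system. C1-O7 was therefore expected to be the longer bond at the transition state, and C9-C2 should remain the shorter of the two.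

What should the transition state look like? The forecaster reasoned that both bonds would be stretched well beyond their normal lengths. It pictured a ring that would have yet to flatten and a carbon dioxide fragment that would still be bent. A central transition state should follow from that picture.

Now the calculation. Energies are given in electronic energy at ωB97M-V/def2-TZVP//B3LYP-D3(BJ)/def2-SVP in the gas phase, unless something else is named, and a barrier is counted from the reactant at its lowest located minimum.

The balance of the two sides comes first, with a reaction energy in electronic energy between the separate, relaxed molecules of the two sides at ωB97M-V/def2-TZVP//B3LYP-D3(BJ)/def2-SVP in the gas phase that comes to -1.8 kcal/mol.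

Then the height of the climb. With the saddle point and the minima on both sides kept as optimised at B3LYP-D3(BJ)/def2-SVP, the barrier in electronic energy above the reactant at its lowest located minimum in the gas phase comes to 31.4 kcal/mol at B3LYP-D3(BJ)/def2-SVP, 35.2 kcal/mol at PBE0-D3(BJ)/def2-TZVP, 35.9 kcal/mol at ωB97X-D/6-311+G(d,p), 38.9 kcal/mol at ωB97X-D/def2-SVP and 38.9 kcal/mol at ωB97M-V/def2-TZVP. The blind forecast of 29.0 kcal/mol for the barrier in electronic energy above the reactant at its lowest located minimum at ωB97M-V/def2-TZVP//B3LYP-D3(BJ)/def2-SVP in the gas phase was 9.9 kcal/mol too low.

Next, the geometry of the saddle point, one bond at a time. The bond to the carbonyl carbon appears in the optimised structures as C9-C2 measuring 1.53 Å at the reactant end of the path and C9-C2 measuring 1.78 Å at the transition state. The forecast of 2.12 Å for C9-C2 was 0.34 Å too long.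

The bond to the bridging oxygen comes out as C1-O7 measuring 1.45 Å at the reactant end of the path and C1-O7 measuring 2.23 Å at the transition state. On this second length, the forecast of 2.20 Å for C1-O7 was 0.03 Å too short, which counts as a hit.

Bond orders come next, and the charges are IAO charges and the bond orders are of Wiberg's kind, in the IAO basis, at B3LYP-D3(BJ)/def2-SVP. How do the bonds move along the path? Along the path the bonds change in one stage, and along the path C1-O7 changes before C9-C2.

What does the saddle point carry in the two breaking bonds? The computed structure has a bond order of 0.60 for C9-C2 at the transition state and a bond order of 0.25 for C1-O7.

And around the six-membered ring? There the same structure has a bond order of 1.25 for C9-C4, a bond order of 1.43 for C5-C1 and a bond order of 1.46 for C4-C5. The departing bridge has a bond order of 1.51 for O7-C2.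

How far has each breaking bond come? C9-C2 has made 36% of its change in bond order, and C1-O7 has made 73% of its change in bond order. The two breaking bonds have made 54% of their change in bond order on average.

As to the look of the saddle point, the blind forecast that the transition state would be central holds: the saddle point is central.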